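Student: In `[H]/[N:9]=[CH:5]\N.O=[CH:2][NH2:3]>>N[CH:5]([NH:9][CH:2]=O)[NH2:3]`, which bonds are made and broken, and how high is the barrier?

Tutor: Two bonds have to be made, C5-N3 and N9-C2, one has to be broken, N3-C2, and C5-N9 drops to a single bond. Steps of two public data sets, computed anew, with the same pattern of forming, breaking and order-changing bonds between the same elements make up its class.

Take the two molecules in turn. The one that carries C5 and N9 is formamidine, `[H]/[N:9]=[CH:5]\N`. C5 bears one hydrogen and an amino group, and a double bond joins it to N9, which bears one hydrogen. That amino group on C5 stays in place, and none of its bonds is among the changes. The other molecule is formamide, `O=[CH:2][NH2:3]`. C2 bears one hydrogen and a doubly bonded oxygen, and its single bond goes to N3, which bears two hydrogens. Both molecules are drawn neutral, and neither contains a ring.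

Now read across the arrow. N3 starts on C2 and ends on C5, taking its two hydrogens with it. C2 starts on N3 and ends on N9, taking its hydrogen and its oxygen with it. No hydrogen passes from one atom to another anywhere in the step. The four atoms concerned are C5, N9, C2 and N3, and at the saddle point they form a ring of four atoms.

The two molecules end as one, `N[CH:5]([NH:9][CH:2]=O)[NH2:3]`. New in it is a carbon with single bonds to three nitrogens: C5 now bears N3, N9, the amino group it began with and its hydrogen. N9 now bears C5, C2 and its hydrogen, and the formyl group stands on N9.

Barriers from the separated molecules, in electronic energy, in the gas phase, on geometries optimised at B3LYP-D3(BJ)/def2-SVP. Between B3LYP/def2-SVP and B3LYP-D3(BJ)/def2-SVP this step's barrier moves by -4.0 kcal/mol: from 44.9 kcal/mol to 40.9 kcal/mol. Eight of ten of the 106 steps of its class computed alike show a move between -8.1 kcal/mol and -5.1 kcal/mol, with a median of -6.7 kcal/mol: this step lies over the upper end of that span. The barrier at B3LYP/def2-SVP with the class's median added came within 1.6 kcal/mol of the barrier at B3LYP-D3(BJ)/def2-SVP in eight of ten or more of these steps: allow for as much on a next step of the class. This step's own sum, 38.2 kcal/mol, misses its barrier at B3LYP-D3(BJ)/def2-SVP by 2.7 kcal/mol: more than the allowance; without the median added the miss is 4.0 kcal/mol; this step is itself among the 106 steps counted.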